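A methyl group on a ring carbon next to nitrogen, a cyclopropyl group on an alkene carbon of the same ring, and only hydrogens on the other ring carbons: `C[C@H:1]1[CH:3]=[C:7](C2CC2)[CH2:8][N:5]=[N:2]1>>C/[CH:1]=[CH:3]/[C:7](C1CC1)=[CH2:8].[N:5]#[N:2]`.

The step drawn here, read from left to right, is a retro-Diels-Alder loss of dinitrogen from a 3,6-dihydropyridazine to a diene.

Reactant first, as my notes always need the atoms straight. It is a six-membered ring of four carbons and two nitrogens. Going round: C1, C3, C7, C8, N5, N2, then back to C1. It holds two double bonds, one between C3 and C7 and one between N5 and N2. C1 is the carbon with the methyl group: it holds that methyl, one hydrogen, N2 and C3, and it is a stereocentre as drawn. C3 has one hydrogen. C7 carries the cyclopropyl group, attached through one carbon of that three-membered ring, and none of the cyclopropyl bonds changes in this step. C8 is the methylene carbon between C7 and N5, with two hydrogens and no other group. So the two ring carbons bonded to nitrogen differ: one has a methyl group, the other has none.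

Now the bond changes. Two bonds break, C1-N2 and C8-N5, both carbon-nitrogen single bonds of the ring, and that releases the two nitrogens as one unit. N5-N2 rises to a triple bond. C3-C7 drops to a single bond. C1-C3 rises to a double bond, and C7-C8 rises to a double bond. No bond forms between atoms that were unbonded in the reactant: every carbon-carbon link of the chain is already there in the ring.

What comes out is the open-chain diene `[CH2:8]=[C:7](/[CH:3]=[CH:1]/C)C1CC1` and `N#N`: the six-membered ring is gone, C1 is a stereocentre no longer and now bears the methyl group and one hydrogen on a trans double bond, and C8 is a terminal methylene.

In this class one molecule passes through the saddle point; level, geometries and harmonic frequencies: B3LYP-D3(BJ)/def2-SVP; an ideal gas, 298.15 K, 1 atm; barriers count from the reactant at its lowest located minimum. The Gibbs free energy of activation is the electronic barrier plus the changes in zero-point energy and thermal enthalpy, plus the entropy term, which is minus the temperature times the change in entropy. The barrier goes from 9.7 kcal/mol in electronic energy to 7.6 kcal/mol in free energy: by -2.1 kcal/mol. By itself the entropy term is -0.5 kcal/mol: on one molecule's way to the saddle point, translation and nearly all rotation stay as they were. Four in five of 337 counted reactions of the class show a correction from -2.3 kcal/mol to -1.3 kcal/mol, median -1.9 kcal/mol; here it lies inside that range. What to try on a further reaction of the class: take off 1.9 kcal/mol, allow a margin of 0.6 kcal/mol; at least four cases in five stayed inside that. What the median correction gives here, 7.8 kcal/mol, misses the computed 7.6 kcal/mol by 0.2 kcal/mol: inside the margin.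

How often such an estimate holds was counted on some computed cases of the class; for further cases it may hold less often.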